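`COc1ccc([NH2+:8][BH3-:6])cc1.O=[C:7]=[O:5]`

Nitrogen N8 carries a benzene ring with a methoxy group para to N8, two hydrogens, H8 among them, and the boron B6. B6 holds three hydrogens, H6 among them. As drawn, N8 bears a formal plus charge and B6 a formal minus charge. The partner is carbon dioxide, with C7 between two oxygens, O5 one of them.

Written out in full, the step is `COc1ccc([NH2+:8][BH3-:6])cc1.O=[C:7]=[O:5]>>COc1ccc([NH:8][BH2:6])cc1.O=[CH:7][OH:5]`. As drawn, from left to right, this step is a transfer of two hydrogens from an amine borane to carbon dioxide.

Which bonds change? Reading the labels across the arrow, H8 moves from N8 to O5, and H6 moves from B6 to C7. So H8-O5 and H6-C7 form, while H8-N8 and B6-H6 break. C7-O5 drops to a single bond. B6 stays bonded to N8 on both sides as drawn, and both formal charges are gone on the right.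

How high is the saddle point that lies between these two sides? Unless something else is named, an energy here is an electronic energy at ωB97M-V/def2-TZVP on geometries from B3LYP-D3(BJ)/def2-SVP in the gas phase, and a barrier is counted from the separated molecules. For this step the calculation arrives at a barrier of 21.3 kcal/mol in electronic energy above the separated molecules at ωB97M-V/def2-TZVP//B3LYP-D3(BJ)/def2-SVP in the gas phase.

Does that figure stay the same when the geometries are kept and the level of theory is changed? Side by side, the barrier in electronic energy above the separated molecules in the gas phase, always with the saddle point and the minima on both sides as optimised at B3LYP-D3(BJ)/def2-SVP, comes to 13.7 kcal/mol at B3LYP-D3(BJ)/def2-SVP, 19.6 kcal/mol at M06-2X/def2-TZVP, 12.1 kcal/mol at PBE0-D3(BJ)/def2-SVP, 20.1 kcal/mol at ωB97X-D/6-311+G(d,p) and 21.3 kcal/mol at ωB97M-V/def2-TZVP.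

How does each level compare with the one that produced the geometries? First, set against B3LYP-D3(BJ)/def2-SVP, M06-2X/def2-TZVP//B3LYP-D3(BJ)/def2-SVP raises the barrier, counted from the separated molecules, by 5.9 kcal/mol, both in electronic energy in the gas phase. Next, set against B3LYP-D3(BJ)/def2-SVP, PBE0-D3(BJ)/def2-SVP//B3LYP-D3(BJ)/def2-SVP lowers the barrier, counted from the separated molecules, by 1.6 kcal/mol, both in electronic energy in the gas phase. Finally, set against B3LYP-D3(BJ)/def2-SVP, ωB97X-D/6-311+G(d,p)//B3LYP-D3(BJ)/def2-SVP raises the barrier, counted from the separated molecules, by 6.4 kcal/mol, both in electronic energy in the gas phase.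

Where does the step lead? On the right stand `[BH2:6][NH:8]c1ccc(OC)cc1` and `O=[CH:7][OH:5]`, with the former H6 now on C7 and the former H8 now on O5.

The step has a reaction energy in electronic energy between the minima at the two ends of the path at B3LYP-D3(BJ)/def2-SVP in the gas phase that comes to -0.8 kcal/mol.

The path shows a reaction energy in electronic energy between the minima at the two ends of the path at ωB97M-V/def2-TZVP//B3LYP-D3(BJ)/def2-SVP in the gas phase that comes to -0.2 kcal/mol.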